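Start with what sits where in the drawing: `CC(C)/[CH:2]=[S+:1]/[O-:3].Clc1cccc([CH:4]=[CH2:9])c1>>CC(C)[C@H:2]1[S:1][O:3][CH2:9][C@H:4]1c1cccc(Cl)c1`. C2 carries the isopropyl group and a hydrogen and is double-bonded to S1. O3 sits on S1 as the negative end. On the other partner, C4 carries the meta-chlorophenyl ring and C9 is a bare methylene end. Two bonds form, C2-C4 and O3-C9, and they close a five-membered ring of C2, S1, O3, C9 and C4. C2-S1 and C4-C9 each drop to a single bond.

As drawn, from left to right, this step is a 1,3-dipolar cycloaddition of a sulfine (a thiocarbonyl oxide) to an alkene.

The forecaster reasoned that the carbon-sulfur pi bond would be weak and easily given up. It thought that the dipole would lean strongly toward neither end, and it expected an ordinary barrier from a simple styrene. The forecaster expected contact between the chloroaryl ring and the isopropyl group on C2 to add some cost. The forecaster also expected a clear gain in energy from trading two pi bonds for two sigma bonds. It expected the product's sulfur-oxygen single bond and the lost styrene conjugation to trim that gain.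

How high is the climb? The level is ωB97M-V/def2-TZVP//B3LYP-D3(BJ)/def2-SVP in the gas phase and the energies are given in electronic energy, unless something else is named; a barrier is counted from the separated molecules. The calculation arrives at a barrier in electronic energy above the separated molecules at ωB97M-V/def2-TZVP//B3LYP-D3(BJ)/def2-SVP in the gas phase that comes to 16.6 kcal/mol. The blind forecast of 18.0 kcal/mol for the barrier in electronic energy above the separated molecules at ωB97M-V/def2-TZVP//B3LYP-D3(BJ)/def2-SVP in the gas phase was 1.4 kcal/mol too high, which counts as a hit.

The same geometries can also be taken through other levels. The barrier in electronic energy above the separated molecules in the gas phase, always with the saddle point and the minima on both sides as optimised at B3LYP-D3(BJ)/def2-SVP, comes to 4.9 kcal/mol at B3LYP-D3(BJ)/def2-SVP, 14.5 kcal/mol at B3LYP-D3(BJ)/def2-TZVP, 4.4 kcal/mol at PBE0-D3(BJ)/def2-SVP and 16.6 kcal/mol at ωB97M-V/def2-TZVP. Set against the geometry's own level, going from B3LYP-D3(BJ)/def2-SVP to B3LYP-D3(BJ)/def2-TZVP//B3LYP-D3(BJ)/def2-SVP, in electronic energy in the gas phase, raises the barrier, counted from the separated molecules, by 9.6 kcal/mol. With the functional changed, going from B3LYP-D3(BJ)/def2-SVP to PBE0-D3(BJ)/def2-SVP//B3LYP-D3(BJ)/def2-SVP, in electronic energy in the gas phase, moves the barrier, counted from the separated molecules, by 0.6 kcal/mol, which counts as about the same.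

Where does the step end? The path closes with a reaction energy of -23.1 kcal/mol in electronic energy between the minima at the two ends of the path at ωB97M-V/def2-TZVP//B3LYP-D3(BJ)/def2-SVP in the gas phase. The geometry's own level has a reaction energy of -27.5 kcal/mol in electronic energy between the minima at the two ends of the path at B3LYP-D3(BJ)/def2-SVP in the gas phase. The two sides show a reaction energy of -33.9 kcal/mol in electronic energy between the separate, relaxed molecules of the two sides at ωB97M-V/def2-TZVP//B3LYP-D3(BJ)/def2-SVP in the gas phase. The blind forecast of -33.0 kcal/mol for the reaction energy in electronic energy between the separate, relaxed molecules of the two sides at ωB97M-V/def2-TZVP//B3LYP-D3(BJ)/def2-SVP in the gas phase was 0.9 kcal/mol too high, which counts as a hit.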